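The forecaster saw the structures, the bonds that change, the level, the medium and what was asked; it saw no number of the calculation. The reaction as drawn is `CO[c:2]1o[cH:3][cH:8][cH:6]1.C/[N:4]=[CH:5]/c1cccnc1>>CO[C@@:2]12O[C@@H:3]([CH:8]=[CH:6]1)[N:4](C)[C@@H:5]2c1cccnc1`. As drawn, from left to right, this step is a hetero-Diels-Alder reaction of a diene with a heterodienophile. Partner A is `CO[c:2]1[cH:6][cH:8][cH:3]o1`, which bears C2, C3, C6 and C8, and partner B is `C/[N:4]=[CH:5]/c1cccnc1`, which bears N4 and C5.

Which bonds have to change? Two new bonds form, C2-C5 and C3-N4. C5-N4 drops to a single bond. C2-C6 and C8-C3 drop to single bonds, and C6-C8 rises to a double bond. The methoxy group stands on C2, the methyl group on N4 and the pyridine ring on C5. The ring oxygen stays bonded to C2 and C3 and ends up as a bridge between them.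

Which of the two forming bonds should be the shorter at the saddle point? The forecaster reasoned that the methoxy group on C2 would raise the occupied frontier orbital of partner A. It reasoned that the pyridine ring would make C5 the electrophilic end of partner B. To the forecaster, nitrogen would be a poorer acceptor of electron density. C2-C5 should therefore be the more advanced bond, and C3-N4 should stay noticeably longer.

How much should the step cost? The forecaster reasoned that partner A would be a reluctant diene because the delocalisation of its ring would have to be given up. It judged that an imine like partner B would be a weak reaction partner. The forecaster concluded that the methoxy group would offset these costs only in part.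

Where should the saddle point lie? The forecaster inferred that bond formation at one centre and the distortion of the ring would put it roughly midway along the path.

How high is the barrier in the calculation? For the energies, the level is ωB97M-V/def2-TZVP//B3LYP-D3(BJ)/def2-SVP in the gas phase, the energies are given in electronic energy with zero-point energy and a barrier is counted from the separated molecules, unless something else is named. Between the two sides of the reaction, the calculation gives a reaction energy that comes to -1.5 kcal/mol between the separate, relaxed molecules of the two sides, in electronic energy with zero-point energy at ωB97M-V/def2-TZVP//B3LYP-D3(BJ)/def2-SVP in the gas phase. The climb to the saddle point is the next question. Computed at several levels, with the saddle point and the minima on both sides kept as optimised at B3LYP-D3(BJ)/def2-SVP, the barrier in electronic energy with zero-point energy above the separated molecules in the gas phase comes to 22.3 kcal/mol at B3LYP-D3(BJ)/def2-SVP, 35.3 kcal/mol at B3LYP/6-31G(d), 25.3 kcal/mol at ωB97X-D/def2-SVP, 30.6 kcal/mol at ωB97X-D/def2-TZVP and 28.0 kcal/mol at ωB97M-V/def2-TZVP. The blind forecast of 27.0 kcal/mol for the barrier in electronic energy with zero-point energy above the separated molecules at ωB97M-V/def2-TZVP//B3LYP-D3(BJ)/def2-SVP in the gas phase was 1.0 kcal/mol too low, which counts as a hit.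

How long are the forming bonds at the saddle point? The optimised structure has a C2-C5 distance of 2.32 Å at the transition state. The forecast of 2.05 Å for C2-C5 was 0.27 Å too short. The second forming bond comes with a C3-N4 distance of 1.76 Å. The forecast of 2.50 Å for C3-N4 was 0.74 Å too long. The product end of the path has a C2-C5 distance of 1.60 Å at the product end of the path and a C3-N4 distance of 1.49 Å.

How far have the bonds come at the saddle point? The bond orders are of Wiberg's kind, in the IAO basis and the charges are IAO charges, at B3LYP-D3(BJ)/def2-SVP. Along the path the bonds change in one stage. The forming bonds stand at a bond order of 0.30 for C2-C5 at the transition state and a bond order of 0.62 for C3-N4. The ring of partner A carries a bond order of 1.55 for C6-C8, a bond order of 1.25 for C2-C6 and a bond order of 1.18 for C8-C3. The imine bond shows a bond order of 1.31 for C5-N4. C2-C5 stands at 34% of its change in bond order, and C3-N4 stands at 65% of its change in bond order. The two forming bonds have made 49% of their change in bond order on average, with a synchronicity of 0.68 at the transition state. The blind forecast that the transition state would be central holds: the saddle point is central.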